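Student: What exactly changes between the two sides of `C/[N+:9]([CH2-:3])=[CH:4]\C#N.C[C:6]#[CH:7]>>C[N:9]1[CH2:3][CH:7]=[C:6](C)[C@@H:4]1C#N`?

Tutor: Begin with the groups at the reacting atoms. C4 carries the cyano group and one hydrogen, C3 is a methylene end, and N9, which joins them, bears a methyl group. On the alkyne, C6 carries a methyl group and C7 one hydrogen. As drawn, from left to right, this step is a 1,3-dipolar cycloaddition of an azomethine ylide to an alkyne. The left side holds two molecules: the ylide, with a formal positive charge on N9 and a formal negative charge on C3, and propyne. The right side holds one neutral molecule, a five-membered ring of N9, C3, C7, C6 and C4. Two bonds are new there: C4-C6 and C3-C7. C6-C7, a triple bond in propyne, is a double bond in the ring, and the double bond that N9 has to C4 in the ylide is a single bond. C4 is drawn as a stereocentre in the product. One set of geometries, optimised at B3LYP-D3(BJ)/def2-SVP, serves both levels; by reaction energy is meant the difference between the separate, relaxed molecules of the two sides; all energies are electronic energies in the gas phase. From B3LYP-D3(BJ)/def2-SVP to ωB97M-V/def2-TZVP this step's reaction energy goes from -72.6 kcal/mol to -77.0 kcal/mol; that is a shift of -4.4 kcal/mol. In this class, with 482 steps counted, the median shift is -3.8 kcal/mol and eight of ten fall between -5.5 kcal/mol and -1.4 kcal/mol; this step is among those counted and lies inside that span. Given a further step of the class, the estimate of the reaction energy at ωB97M-V/def2-TZVP is the value at B3LYP-D3(BJ)/def2-SVP less 3.8 kcal/mol, give or take 2.4 kcal/mol (how far that span reaches from its median); it is the shift's spread that the margin measures: how near either level comes to the true value is another matter. Worked on this step, -72.6 kcal/mol less 3.8 kcal/mol makes -76.4 kcal/mol; at ωB97M-V/def2-TZVP the calculation gives -77.0 kcal/mol; the two values lie 0.6 kcal/mol apart, inside the margin.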